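`Clc1ccccc1[N+:5](=[CH2:7])[CH-:8]/[CH:9]=[CH:2]\[CH3:4]`

H4-C7 has to form and H4-C4 has to break in `Clc1ccccc1[N+:5](=[CH2:7])[CH-:8]/[CH:9]=[CH:2]\[CH3:4]>>Clc1ccccc1[N:5]([CH3:7])/[CH:8]=[CH:9]\[CH:2]=[CH2:4]`. As drawn, from left to right, this step is a [1,6] shift of hydrogen from a methyl group, cis to the dipole on the far carbon of the vinyl group, to the methylene end of a vinyl azomethine ylide, giving an N-methyl-1-aminodiene.

What is the molecule on the left? It is an uncharged molecule drawn with two formal charges, plus on N5 and minus on C8. N5 carries an ortho-chlorophenyl ring, and C7 is joined to N5 by a double bond. The double bond between C9 and C2 has C8 and C4 cis across it.

What sits at the two carbons that exchange H4? C4 bears three hydrogens, of which H4 is one, and C7 bears two. Between these carbons runs the chain C4, C2, C9, C8, N5, C7.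

What is the molecule on the right? It is drawn with no formal charge, and N5 is a neutral tertiary amine nitrogen. C7 now bears three hydrogens, the former H4 among them, and C4 bears two. The new double bond at C8 has N5 and C2 cis across it.

Which bonds change their drawn order along that chain? N5-C7 drops to a single bond, and C2-C9 drops to a single bond. C9-C8 rises to a double bond, and C4-C2 rises to a double bond. The two double bonds of the product stand side by side in a diene, with C8 as the end attached to N5.

A reaction energy here is the product side's energy less the reactant side's, taken between the reactant and the product, each at its lowest located minimum; the level is B3LYP-D3(BJ)/def2-SVP in the gas phase, for geometries and harmonic frequencies too; throughout this class one molecule becomes another; free energies are for ideal gases at 298.15 K, each species at 1 atm; the entropy term of a correction is minus that temperature times the change of entropy, so a loss of entropy gives it a plus sign. This step's reaction energy: -26.1 kcal/mol in electronic energy, -24.4 kcal/mol in free energy; the correction is +1.7 kcal/mol. By itself the entropy term is +0.7 kcal/mol: no molecule is gained or lost, so almost none of the free motion becomes vibration, or vibration free motion; the remaining +1.0 kcal/mol of the correction comes from zero-point energy and thermal enthalpy. Leaving the class aside and counting all 17,607 computed steps in which one molecule becomes another, none larger than 26 non-hydrogen atoms, the median of the corrections is +0.1 kcal/mol and four in five fall between -1.6 kcal/mol and +3.1 kcal/mol; for any such step of a class not counted here the rule by the count of molecules lets the electronic reaction energy stand as the estimate; margin 3.0 kcal/mol. +1.4 kcal/mol is the median correction of 127 counted steps of this one class; four in five of them lie from +0.3 kcal/mol to +2.5 kcal/mol; this step lies inside that range. Knowing the class sharpens the estimate: add 1.4 kcal/mol to the electronic reaction energy of a further step to reach the one in free energy, margin 1.1 kcal/mol, and at least four in five of the counted corrections lie that near the median; both margins are on the correction between the two kinds of energy, neither on the level's own error; this class's margin exceeds half of its median correction (1.1 kcal/mol against 1.4 kcal/mol): four in five counted steps are corrected the same way, by anything from +0.3 kcal/mol to +2.5 kcal/mol, so the class's rule gives the sign rather than the amount. On this step the rule by the count of molecules adds nothing: -26.1 kcal/mol against -24.4 kcal/mol computed, 1.7 kcal/mol apart, inside the count's margin of 3.0 kcal/mol. With the class's median instead, -26.1 kcal/mol plus 1.4 kcal/mol makes -24.7 kcal/mol, 0.3 kcal/mol away from the computed -24.4 kcal/mol, inside the class's margin of 1.1 kcal/mol; here the class's rule comes nearer.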